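In `COC(=O)[C:4]1=[C:6](c2ccccc2)[CH2:3][S:2](=O)(=O)[CH2:9]1>>COC(=O)[C:4]([C:6](c1ccccc1)=[CH2:3])=[CH2:9].O=[S:2]=O`, the drawing puts a methyl ester group on C4 and a phenyl ring on C6, and these two carbons are the ends of the carbon-carbon double bond of the ring. The step drawn here, read from left to right, is a cheletropic loss of sulfur dioxide from a 3-sulfolene to a diene.

The reactant `COC(=O)[C:4]1=[C:6](c2ccccc2)[CH2:3][S:2](=O)(=O)[CH2:9]1` is a five-membered ring of four carbons and one sulfur. The carbonyl carbon of the ester is bonded directly to C4, and the phenyl ring joins C6 through one of its own ring carbons. Neither C4 nor C6 carries a hydrogen. The sulfur, S2, bears two oxygens, each drawn with a double bond, and its other two bonds run to the methylene carbons C3 and C9. C3 is attached to the phenyl-bearing C6 and C9 to the ester-bearing C4, so the two carbons bound to sulfur have different neighbours.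

The product side has two molecules. One is the diene `[CH2:9]=[C:4]([C:6](=[CH2:3])c1ccccc1)C(=O)OC`, an open chain whose four-carbon backbone runs C3, C6, C4, C9, with a methylene carbon at each end. The other is sulfur dioxide, `O=[S:2]=O`, in which S2 is bonded to its two oxygens alone. Two bonds break, C3-S2 and C9-S2, so the ring opens and the sulfur departs with both of its oxygens. In the carbon frame, C3-C6 rises to a double bond, C4-C9 rises to a double bond, and C6-C4 drops to a single bond.

The comparison is of electronic energies in the gas phase; only the level of the energy changes: the geometries are those of B3LYP-D3(BJ)/def2-SVP; each reaction energy is taken between the separate, relaxed molecules of the two sides. For this step the calculation gives a reaction energy of 2.8 kcal/mol at B3LYP/def2-SVP and of 9.0 kcal/mol at B3LYP-D3(BJ)/def2-SVP; that is a shift of +6.2 kcal/mol. Over 493 counted steps of this class, the median shift is +7.6 kcal/mol, with eight of ten between +6.3 kcal/mol and +10.1 kcal/mol; this step is among those counted and lies under that span. With a further step of this class in hand, the estimate of the reaction energy at B3LYP-D3(BJ)/def2-SVP is the value at B3LYP/def2-SVP plus 7.6 kcal/mol, with a margin of 2.5 kcal/mol, as far as that span reaches from the median; such a margin covers the move from one level to the other and says nothing of the error left at the second. For this step the rule yields 2.8 kcal/mol plus 7.6 kcal/mol, that is 10.4 kcal/mol, against 9.0 kcal/mol at B3LYP-D3(BJ)/def2-SVP, a gap of 1.4 kcal/mol, inside the margin; a step beyond the span's end nearer the median can still lie inside the margin, which is the span's longer side. Oxidised sulfur needs a larger basis than def2-SVP. B3LYP-D3(BJ)/def2-SVP puts this step's reaction energy too low: on the same geometries ωB97M-V/def2-TZVP gives +17.2 kcal/mol.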